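Let us put on the board what the forecaster had in front of it, and what it lacked. It had the two drawn structures, the list of bonds that change, the method and the medium. It had no energy, no length, no bond order. The reactant is `[H]/N=C(\N)[CH:3](/[N:5]=[N:9]/[H])[OH:4]` and the product is `[H]/N=C(\N)[C:3]([NH:5][NH2:9])=[O:4]`.

We read the drawing ourselves for a moment. C3 carries four things: the amidine carbon, the hydrogen H3, the hydroxyl oxygen O4 with its hydrogen H4, and the nitrogen N5. N5 is doubly bonded to N9, and N9 carries one hydrogen of its own. In the product the former H3 sits on N5 and the former H4 sits on N9. Two hydrogens have to travel. C3-H3 breaks and N5-H3 forms. O4-H4 breaks and N9-H4 forms. The bond C3-O4 rises to a double bond, and N5-N9 drops to a single bond.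

Now the forecaster's line of thought. The forecaster reasoned that H3 has to cross between two directly bonded atoms, and it thought this would force a sharply bent arrangement around the moving hydrogen. The forecaster judged the route of H4 from oxygen to the terminal nitrogen to be the easier of the two, though it expected that one to be awkward as well. It thought that a hydrogen on carbon is stiffly bound and gives itself up reluctantly, and that the amidine group would offer this carbon no support. The forecaster concluded that the barrier should be high, and it expected the energy released by the step to temper that barrier somewhat. On the lengths, the forecaster argued that oxygen would let go of its hydrogen more readily than carbon, so the new bond to N9 should be the shorter of the two forming bonds. On the look of the saddle point, the forecaster reasoned that the release of energy would pull it toward the reactant side while the stiff bond on carbon would need much stretching, and it judged that the two pulls would leave it central.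

So much for reasoning from the drawing; we turn to the calculation. In the optimised saddle point the reacting atoms form a ring of six atoms. We begin with the hydrogen that leaves carbon. The optimised structure has C3-H3 at 1.27 Å at the transition state, against C3-H3 at 1.11 Å at the reactant end of the path. On the receiving side we find N5-H3 at 1.51 Å at the transition state. For this forming bond, the forecast of 1.35 Å for N5-H3 came out 0.16 Å too short.

Next the hydrogen that leaves oxygen. The saddle point shows O4-H4 at 1.96 Å, where the starting minimum has O4-H4 at 0.98 Å at the reactant end of the path. At the terminal nitrogen the calculation puts N9-H4 at 1.04 Å at the transition state, beside N9-H4 at 1.02 Å at the product end of the path. The blind forecast of 1.25 Å for N9-H4 at the transition state came out 0.21 Å too long.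

Lengths are one way to look at it, and bond orders are another. A word on definitions: charges are IAO charges and bond orders are Wiberg bond orders in the IAO basis. On the oxygen to nitrogen side, O4-H4 has made 93% of its change in bond order at the transition state, and N9-H4 has made 88% of its change in bond order. On the carbon to nitrogen side, C3-H3 has made 44% of its change in bond order, and N5-H3 has made 34% of its change in bond order. As for the sequence, along the path C3-H3 lags behind O4-H4, and along the path C3-H3 and N5-H3 change together. Over the whole set, the four forming and breaking bonds have made 65% of their change in bond order on average at the transition state. That brings us to where the saddle point lies between its two ends: the blind forecast that the transition state would be central does not hold: the transition state is late.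

What remains is the height of the climb. Our convention: unless something else is named, an energy here is an electronic energy at B3LYP-D3(BJ)/def2-SVP in the gas phase, and a barrier is counted from the minimum at the reactant end of the path. Between the two ends we get a reaction energy of -32.7 kcal/mol in electronic energy between the minima at the two ends of the path at B3LYP-D3(BJ)/def2-SVP in the gas phase. For the climb itself the calculation gives a barrier of 30.4 kcal/mol in electronic energy above the minimum at the reactant end of the path at B3LYP-D3(BJ)/def2-SVP in the gas phase. With that number on the board, the blind forecast of 39.0 kcal/mol for the barrier in electronic energy above the minimum at the reactant end of the path at B3LYP-D3(BJ)/def2-SVP in the gas phase came out 8.6 kcal/mol too high.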